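Let us start with what stands on the board, `C1CC1[C:9]([CH2:6][CH2:4][CH:1]=[CH2:8])=[CH2:7]`. C9 carries three things: the cyclopropyl ring, the terminal methylene C7 through a double bond, and the methylene C6. C6 is joined to the methylene C4, C4 to C1, and C1 is double-bonded to the terminal methylene C8. That gives us a chain of six carbons with an alkene at each end, and only C9 bears a substituent other than hydrogen.

Now the product, `C1CC1[C:9](=[CH2:6])[CH2:7][CH2:8][CH:1]=[CH2:4]`. C8-C7 forms between the two terminal carbons. C4-C6 breaks in the middle of the chain. C1-C4 rises to a double bond and so does C6-C9. C8-C1 drops to a single bond, and C9-C7 drops to a single bond likewise. If we erase the labels, both sides are the same molecule, `C=CCCC(=C)C1CC1`, with the cyclopropyl ring still on the carbon that holds the methylene double bond. The six reacting atoms form a ring of six in the transition state, and its shape is a chair.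

What would one expect from this alone? The forecaster reasoned that identical end points should make the profile symmetric about its middle. It reasoned that the transition state should therefore sit at the midpoint of the path. The forecaster argued that neither of the two sigma bonds could run ahead of the other, and that the path would pass in a single stage through one saddle point. For the height, the forecaster thought the cyclopropyl group on C9 would act as a mild radical-stabilizing substituent. It reasoned that this should place the barrier a little below that of the unsubstituted parent chair.

Before we walk the path we need two conventions. On the energies: unless something else is named, an energy here is an electronic energy at B3LYP-D3(BJ)/def2-SVP in the gas phase, and a barrier is counted from the minimum at the reactant end of the path. On the bonds: bond orders are Wiberg bond orders in the IAO basis.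

We look at the two ends of the six-membered ring, the gap between C8 and C7 and the link between C4 and C6, near the reactant end. The calculation finds that 2% into the stretch of the path in which the bonds change, the electronic energy at B3LYP-D3(BJ)/def2-SVP in the gas phase stands at 10.7 kcal/mol above the minimum at the reactant end of the path; C8-C7 is 2.54 Å long (bond order 0.07), C4-C6 is 1.59 Å long (0.94).

Where along this stretch does the saddle point sit? The calculation says that the transition state lies at 49% of the stretch of the path in which the bonds change. On that question, the blind forecast that the transition state would be central holds: judged by how far the bond changes have come, the transition state is central.

How high is it there? The calculation gives a barrier of 31.4 kcal/mol in electronic energy above the minimum at the reactant end of the path at B3LYP-D3(BJ)/def2-SVP in the gas phase. With the second functional on the same geometry we get a barrier of 36.5 kcal/mol in electronic energy above the minimum at the reactant end of the path at ωB97M-V/def2-TZVP//B3LYP-D3(BJ)/def2-SVP in the gas phase. As for the height, the blind forecast of 32.0 kcal/mol for the barrier in electronic energy above the minimum at the reactant end of the path at B3LYP-D3(BJ)/def2-SVP in the gas phase came out 0.6 kcal/mol too high, which counts as a hit.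

Next we ask how the two sigma bonds stand against each other on the way. For the new bond, C8-C7 reaches half of its change at 48% of the stretch of the path in which the bonds change. For the old one, C4-C6 reaches half of its change at 49% of that stretch. On the sequence, the blind forecast that the two bonds would change together along the path is left without a verdict here. On the number of stages, the forecast that the path would run in one stage holds: along the path the bonds change in one stage.

Last we keep our eyes on the same two pairs of atoms and go over to the product end, where the calculation finds that 95% into the stretch of the path in which the bonds change, the electronic energy at B3LYP-D3(BJ)/def2-SVP in the gas phase stands at 10.9 kcal/mol above the minimum at the reactant end of the path; C8-C7 is 1.59 Å long (bond order 0.94), C4-C6 is 2.55 Å long (0.07).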